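Student: How does `C/C=N\CC(C)=C=O` close to `CC1C(=O)C2(C)CN12`, and what does the ride from one to the other look like?

Tutor: Start with what the drawing shows. With labels the reaction is `C[C:5](C/[N:9]=[CH:4]\C)=[C:8]=O>>C[C:5]12C[N:9]1[CH:4](C)[C:8]2=O`. C5 carries a methyl group and a methylene group, and it is doubly bonded to C8, which in turn is doubly bonded to oxygen. The methylene group leads to N9, and N9 is doubly bonded to C4, which carries a hydrogen and a methyl group. A single carbon atom therefore stands between C5 and N9. Two bonds form: C4-C8 closes, and C5-N9 closes. In the drawing C5-C8 drops to a single bond and C4-N9 drops to a single bond. The product has a three-membered ring and a four-membered ring that share one edge.

Before any number, here is how a forecaster who saw only the structures went about it. The forecaster reasoned that the partners are joined against their usual polarity, and that the small nitrogen ring would be costly to build. On both counts it expected a very high barrier. The forecaster argued that the one-carbon link places the nitrogen lone pair close to C5, so C5-N9 should develop first. It expected C4-C8 to need the greater movement of the chain and to come in a second stage. The forecaster thus pictured one transition state with two distinct stages of bond making. The forecaster inferred from the height of the barrier that the transition state would be late.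

Now the calculation. Two conventions are needed: energies are given in electronic energy at B3LYP-D3(BJ)/def2-SVP in the gas phase, unless something else is named, and a barrier is counted from the minimum at the reactant end of the path, and the bond orders are of Wiberg's kind, in the IAO basis.

We walk from the reactant end toward the product end and watch the two new bonds. The place to stop is the top of the path, and there at 31% of the stretch of the path in which the bonds change the electronic energy at B3LYP-D3(BJ)/def2-SVP in the gas phase is 36.3 kcal/mol above the minimum at the reactant end of the path, with C4-C8 at 1.77 Å (bond order 0.59), C5-N9 at 2.13 Å (0.30). For the climb itself the computed path has a barrier of 36.3 kcal/mol in electronic energy above the minimum at the reactant end of the path at B3LYP-D3(BJ)/def2-SVP in the gas phase. A single-point energy on the same geometries yields a barrier of 39.5 kcal/mol in electronic energy above the minimum at the reactant end of the path at ωB97M-V/def2-TZVP//B3LYP-D3(BJ)/def2-SVP in the gas phase. As to the height, the blind forecast of 39.0 kcal/mol for the barrier in electronic energy above the minimum at the reactant end of the path at B3LYP-D3(BJ)/def2-SVP in the gas phase lies 2.7 kcal/mol over the calculated value.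

Where does that top sit with respect to the bond changes? The blind forecast that the transition state would be late does not hold: judged by how far the bond changes have come, the transition state is central.

Beyond the top, the thing to look at is how the two new bonds stand on the way to the bicyclic product. Further on, at 74% of the stretch of the path in which the bonds change the electronic energy at B3LYP-D3(BJ)/def2-SVP in the gas phase is 25.7 kcal/mol above the minimum at the reactant end of the path, with C4-C8 at 1.52 Å (bond order 0.92), C5-N9 at 1.81 Å (0.69).

What of the sequence of the two closures? The blind forecast that C5-N9 would change before C4-C8 along the path has the numbers leaning against it: they put C4-C8 ahead, though not by enough on every measure for a firm call.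

That leaves the overall form of the path: the forecast that the path would run in two stages does not hold: the path runs in one stage.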